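The question is how high the barrier of this step lies and what its transition state looks like.

The forecaster saw the structures and the bonds that change, and it saw no number of the calculation. Partner A is `[CH2:2]=[C:4](C)[CH2:5]N`, which bears C2, C4, C5 and H5, and partner B is `[CH2:1]=[N:9]C`, which bears C1 and N9. In partner A, C4 bears a methyl group and a double bond to the methylene end C2, and C5 bears an amino group and H5. In partner B, C1 is doubly bonded to N9, and N9 bears a methyl group. In the step, H5 moves from C5 to C1: C5-H5 breaks, C1-H5 forms and C2-N9 forms. C2-C4 drops to a single bond, C4-C5 rises to a double bond, and C1-N9 drops to a single bond. The reacting atoms form a ring of six atoms at the transition state.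

The forecaster reasoned that this would be an ene reaction with partner B as a weak enophile. The forecaster argued that a bond from C2 to N9 would forfeit the polar stabilization of a carbon-carbon bond. It expected some help from the amino group on C5, which should weaken C5-H5. It also expected help from the enamine product as a sink and from the methyl group on C4. The forecaster judged that the weak enophile would weigh the most in the barrier.

The forecaster pictured a nearly synchronous saddle point with H5 roughly midway between C5 and C1. It expected C1-H5 to stand somewhat beyond a normal carbon-hydrogen length and C2-N9 to be still long. It expected the exothermic enamine formation to pull the saddle only slightly toward the reactants. The forecaster concluded that the saddle point would be central because all the bonds would stand at comparable partial progress.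

Energies come next, and what follows is electronic energy at ωB97M-V/def2-TZVP on geometries from B3LYP-D3(BJ)/def2-SVP in the gas phase wherever nothing else is named, with each barrier counted from the complex of the two partners. The step requires a barrier of 43.2 kcal/mol in electronic energy above the complex of the two partners at ωB97M-V/def2-TZVP//B3LYP-D3(BJ)/def2-SVP in the gas phase. The blind forecast of 37.0 kcal/mol for the barrier in electronic energy above the complex of the two partners at ωB97M-V/def2-TZVP//B3LYP-D3(BJ)/def2-SVP in the gas phase lies 6.2 kcal/mol under the calculated value. The path closes with a reaction energy in electronic energy between the minima at the two ends of the path at ωB97M-V/def2-TZVP//B3LYP-D3(BJ)/def2-SVP in the gas phase that comes to -20.0 kcal/mol. Between the two partners the frontier orbitals give a gap of 6.1 eV from the HOMO of partner A to the LUMO of partner B at B3LYP-D3(BJ)/def2-SVP and a gap of 7.4 eV from the HOMO of partner B to the LUMO of partner A at B3LYP-D3(BJ)/def2-SVP.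

The structure at the top of the path has a single imaginary frequency of 1146i cm-1. Along the path the bonds change in one stage. Start with the bond that breaks, which has C5-H5 at 1.11 Å at the reactant end of the path and then C5-H5 at 1.45 Å at the transition state. The carbon that receives the hydrogen comes with C1-H5 at 1.33 Å. The forecast of 1.40 Å for C1-H5 is 0.07 Å longer than the calculated value and counts as a hit. The same bond ends as C1-H5 at 1.12 Å at the product end of the path. The new bond between carbon and nitrogen stands at C2-N9 at 2.29 Å at the transition state. The forecast of 2.05 Å for C2-N9 is 0.24 Å shorter than the calculated value. The path then ends with C2-N9 at 1.46 Å at the product end of the path.

The look of the transition state needs bond orders, and the charges are IAO charges and the bond orders are of Wiberg's kind, in the IAO basis, at B3LYP-D3(BJ)/def2-SVP. The two bonds to hydrogen carry C1-H5 with a bond order of 0.52 at the transition state and C5-H5 with a bond order of 0.39. The bond between carbon and nitrogen has C2-N9 with a bond order of 0.31. The remaining three bonds show C4-C5 with a bond order of 1.23, C2-C4 with a bond order of 1.58 and C1-N9 with a bond order of 1.42. C1-H5 has covered 55% of the way to its product bond order, and C5-H5 has covered 58% of the way to its product bond order. C2-N9 has covered 32% of the way to its product bond order, and at the transition state, C2-N9 is less advanced than C1-H5. The bonds are thus less even in their progress than the forecaster expected. On average the three forming and breaking bonds stand at 48% of their change in bond order at the transition state. The calculation assigns a synchronicity of 0.83 at the transition state. Concerning the position along the path, the blind forecast that the transition state would be central holds: the saddle point is central.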